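What can be read off the drawing before anything is computed? The azide `C[N:4]=[N+:2]=[N-:8]` carries a methyl group on N4 and leaves the terminal N8 bare, with N2 between them. The alkene `N#CC[C:6]1=[CH:9]CCCC1` is a six-membered ring. Its double bond joins C6, which bears the cyanomethyl group, to C9, which bears one hydrogen.

Those two carbons can meet those two nitrogens in two ways, and each pairing has to be examined on its own. One path, drawn as `C[N:4]=[N+:2]=[N-:8].N#CC[C:6]1=[CH:9]CCCC1>>C[N:4]1[N:2]=[N:8][C@H:9]2CCCC[C@@:6]12CC#N`, forms N4-C6 and N8-C9: this is the path with the cyanomethyl-bearing carbon at substituted nitrogen. The other path, drawn as `C[N:4]=[N+:2]=[N-:8].N#CC[C:6]1=[CH:9]CCCC1>>C[N:4]1[N:2]=[N:8][C@@:6]2(CC#N)CCCC[C@@H:9]12`, forms N4-C9 and N8-C6: this is the path with the cyanomethyl-bearing carbon at terminal nitrogen. On each path C6-C9 and N2-N4 drop to single bonds, and N4, N2, N8, C6 and C9 end up in one ring of five atoms.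

What could be said from the structures alone? The forecaster reasoned that C9 would act as the nucleophilic, exposed end of the alkene. It reasoned that N8 would be the electrophilic end of the azide. The forecaster judged that pairing C9 with N8 would be the best electronic match. It expected the methyl group on N4 to cost something next to C6, but it argued that N4-C6 would lag in the transition state. The forecaster thought that putting the early-forming N8-C6 on the substituted C6 would be worse. The forecaster expected that the path with the cyanomethyl-bearing carbon at substituted nitrogen would have the lower barrier.

What follows is electronic energy at ωB97M-V/def2-TZVP on geometries from B3LYP-D3(BJ)/def2-SVP in the gas phase, with each barrier counted from the separated molecules, wherever nothing else is named. As to the two barriers, the blind forecast that the cyanomethyl-bearing carbon at substituted nitrogen path would have the lower barrier does not hold: the barrier in electronic energy above the separated molecules at ωB97M-V/def2-TZVP//B3LYP-D3(BJ)/def2-SVP in the gas phase on the cyanomethyl-bearing carbon at terminal nitrogen path, 19.9 kcal/mol, and that on the cyanomethyl-bearing carbon at substituted nitrogen path, 20.4 kcal/mol, are about the same.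

What, then, do the two saddle points look like? Do the two new bonds share one length at a saddle point? N8-C9 at the transition state of the cyanomethyl-bearing carbon at substituted nitrogen path, 2.09 Å, is shorter than N4-C6, 2.14 Å. And on the other path? N4-C9 at the transition state of the cyanomethyl-bearing carbon at terminal nitrogen path, 2.14 Å, and N8-C6, 2.13 Å, are about the same.

A length alone leaves open how far a bond has come, and bond orders are the next thing to ask for. The bond orders are of Wiberg's kind, in the IAO basis, at B3LYP-D3(BJ)/def2-SVP. In the calculation, N4-C6 stands at 34% of its change in bond order at the transition state of the cyanomethyl-bearing carbon at substituted nitrogen path, and N8-C9 stands at 41% of its change in bond order. Turning to the other pairing, N4-C9 stands at 36% of its change in bond order at the transition state of the cyanomethyl-bearing carbon at terminal nitrogen path, and N8-C6 stands at 37% of its change in bond order. Where do these points stand on the way from reactants to product? The transition state is early in both paths.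

How much separates the two barriers? Computed from the common zero, the barrier in electronic energy above the separated molecules at ωB97M-V/def2-TZVP//B3LYP-D3(BJ)/def2-SVP in the gas phase of the cyanomethyl-bearing carbon at substituted nitrogen path and that of the cyanomethyl-bearing carbon at terminal nitrogen path lie 0.5 kcal/mol apart, which counts as about the same. The cyanomethyl-bearing carbon at terminal nitrogen path and the cyanomethyl-bearing carbon at substituted nitrogen path lie too close to name a winner.

One more pair of barriers remains to be weighed. The barrier in electronic energy above the separated molecules at B3LYP-D3(BJ)/def2-SVP in the gas phase on the cyanomethyl-bearing carbon at terminal nitrogen path, 13.4 kcal/mol, and that on the cyanomethyl-bearing carbon at substituted nitrogen path, 13.9 kcal/mol, are about the same.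

Last comes the energy between the two sides of each reaction: where does each product stand relative to its starting molecules? The reaction energy in electronic energy between the separate, relaxed molecules of the two sides at ωB97M-V/def2-TZVP//B3LYP-D3(BJ)/def2-SVP in the gas phase on the cyanomethyl-bearing carbon at terminal nitrogen path, -32.8 kcal/mol, is lower than that on the cyanomethyl-bearing carbon at substituted nitrogen path, -31.6 kcal/mol.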